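In `O=c1o[c:9](C(F)(F)F)[cH:8][cH:7][cH:6]1.CC(=O)[C:5]#[CH:1]>>CC(=O)[C:5]1=[CH:1][C@@:9]2(C(F)(F)F)OC(=O)[C@@H:6]1[CH:7]=[CH:8]2`, two bonds have to be made, C6-C5 and C9-C1, and no connection between two atoms has to be broken. The step drawn here, read from left to right, is a Diels-Alder reaction of a 2-pyrone with an alkyne. The pyrone ring contains a ring oxygen and a carbonyl carbon that carries the carbonyl oxygen. The ring oxygen is bonded to that carbonyl carbon on one side and to C9 on the other, and C9 bears a trifluoromethyl group. C8, C7 and C6 each carry one hydrogen, and C6 is bonded to the carbonyl carbon. The alkyne is a terminal one: C1 carries a hydrogen, and C5 carries an acetyl group. The product is a bicyclic lactone, and C9 and C6 are the two atoms at which its rings meet. In the product, C9 has four neighbours: the trifluoromethyl carbon, the ring oxygen, C8 and C1, the alkyne carbon with the hydrogen. C6 keeps its hydrogen and the carbonyl carbon and has C7 and C5, the alkyne carbon with the acetyl group, as its other neighbours. Three links of two atoms each join C9 to C6: C1 and C5, C8 and C7, and the ring oxygen and the carbonyl carbon. The triple bond C5-C1 of the alkyne stands as a double bond in the product. Within the old pyrone ring, C6-C7 drops to a single bond, C8-C9 drops to a single bond, and C7-C8 rises to a double bond. A reaction energy is the difference between the separate, relaxed molecules of the two sides; only the level of the energy changes: the geometries are those of B3LYP-D3(BJ)/def2-SVP; the energies are electronic, in the gas phase. At B3LYP/def2-SVP this step's reaction energy is -34.8 kcal/mol; at B3LYP-D3(BJ)/def2-SVP it is -44.1 kcal/mol; the shift is -9.3 kcal/mol. Within the class, over 389 counted steps, the shift has a median of -9.0 kcal/mol, eight of ten from -10.6 kcal/mol to -7.8 kcal/mol; this step is among those counted and lies inside that span. With a further step of this class in hand, the estimate of the reaction energy at B3LYP-D3(BJ)/def2-SVP is the value at B3LYP/def2-SVP less 9.0 kcal/mol, allowing 1.6 kcal/mol, as far as that span reaches from the median; that margin is on the change of level alone. For this step the rule yields -34.8 kcal/mol less 9.0 kcal/mol, that is -43.8 kcal/mol, against -44.1 kcal/mol at B3LYP-D3(BJ)/def2-SVP; the difference, 0.3 kcal/mol, is inside the margin.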